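I start from the drawing: `Clc1ccccc1[N+:2]#[C-:1].Cl[c:10]1[n:4][n:8][c:9](Cl)[n:3][n:11]1>>Clc1ccccc1[N:2]=[C:1]1[C@@:10]2(Cl)[N:4]=[N:8][C@:9]1(Cl)[N:3]=[N:11]2`. C9 and C10 each carry a chlorine atom, and they stand opposite each other across the tetrazine ring. That ring has six atoms. C1 is the terminal carbon of the isocyanide group. It is joined to N2, and N2 sits on a benzene ring with a chlorine on the neighbouring ring carbon.

The step drawn here, read from left to right, is a [4+1] cycloaddition of an isocyanide to a 1,2,4,5-tetrazine.

I commit to the bond count. Two bonds form, C1-C10 and C1-C9, so C1 ends up joined to both ring carbons. N3-N11 and N4-N8 rise to double bonds. C10-N11, C10-N4, N3-C9 and C9-N8 each drop to a single bond, and C1-N2 drops from a triple to a double bond.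

How high is the saddle point of this step? How far does that number differ from level to level? I take the saddle point and the minima on both sides as optimised at B3LYP-D3(BJ)/def2-SVP in the gas phase. Every other level is a single point on those structures.

The setting, unless another is named: electronic energy, B3LYP-D3(BJ)/def2-SVP, the gas phase, with a barrier measured from the separated molecules. For the step itself, the calculation gives a barrier of 9.4 kcal/mol at B3LYP-D3(BJ)/def2-SVP in the gas phase, in electronic energy, above the separated molecules.

Now the single points, one functional at a time. I begin with a barrier of 15.7 kcal/mol at B3LYP/def2-SVP//B3LYP-D3(BJ)/def2-SVP in the gas phase, in electronic energy, above the separated molecules. Next I note a barrier of 8.2 kcal/mol at B3LYP-D3(BJ)/6-31G(d)//B3LYP-D3(BJ)/def2-SVP in the gas phase, in electronic energy, above the separated molecules. I turn to the other functional and write down a barrier of 12.5 kcal/mol at ωB97X-D/6-311+G(d,p)//B3LYP-D3(BJ)/def2-SVP in the gas phase, in electronic energy, above the separated molecules. Its second basis set brings a barrier of 15.7 kcal/mol at ωB97X-D/def2-TZVP//B3LYP-D3(BJ)/def2-SVP in the gas phase, in electronic energy, above the separated molecules.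

Now the two ends of the step. What lies between them? The geometry's own level has a -6.6 kcal/mol reaction energy at B3LYP-D3(BJ)/def2-SVP in the gas phase, in electronic energy, between the separate, relaxed molecules of the two sides. I note beside it a 2.7 kcal/mol reaction energy at B3LYP/def2-SVP//B3LYP-D3(BJ)/def2-SVP in the gas phase, in electronic energy, between the separate, relaxed molecules of the two sides. Then comes a -9.0 kcal/mol reaction energy at B3LYP-D3(BJ)/6-31G(d)//B3LYP-D3(BJ)/def2-SVP in the gas phase, in electronic energy, between the separate, relaxed molecules of the two sides. The next entry is a -8.9 kcal/mol reaction energy at ωB97X-D/6-311+G(d,p)//B3LYP-D3(BJ)/def2-SVP in the gas phase, in electronic energy, between the separate, relaxed molecules of the two sides. I close this list with a -4.9 kcal/mol reaction energy at ωB97X-D/def2-TZVP//B3LYP-D3(BJ)/def2-SVP in the gas phase, in electronic energy, between the separate, relaxed molecules of the two sides.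

Back to the barrier, and now I want each shift against the geometry's own level. I take the dispersion term at the start.

At B3LYP-D3(BJ)/def2-SVP, in electronic energy, the D3(BJ) dispersion term lowers the barrier, counted from the separated molecules, by 6.3 kcal/mol. Now the next level in my list. With B3LYP-D3(BJ)/def2-SVP as the reference, B3LYP-D3(BJ)/6-31G(d)//B3LYP-D3(BJ)/def2-SVP gives a barrier, counted from the separated molecules, that is 1.2 kcal/mol lower, in electronic energy in the gas phase. I move on to the other functional. With B3LYP-D3(BJ)/def2-SVP as the reference, ωB97X-D/6-311+G(d,p)//B3LYP-D3(BJ)/def2-SVP gives a barrier, counted from the separated molecules, that is 3.1 kcal/mol higher, in electronic energy in the gas phase. One level remains. With B3LYP-D3(BJ)/def2-SVP as the reference, ωB97X-D/def2-TZVP//B3LYP-D3(BJ)/def2-SVP gives a barrier, counted from the separated molecules, that is 6.3 kcal/mol higher, in electronic energy in the gas phase.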